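The ring of atoms in which the bonds change is to be read from this reaction: `CC[C:9](C)=[N+:1]=[N-:2].COC[C:4]#[CH:8]>>CC[C@@:9]1(C)[N:1]=[N:2][C:4](COC)=[CH:8]1`.

The step drawn here, read from left to right, is a 1,3-dipolar cycloaddition of a diazo compound to an alkyne.

Which atoms make up that ring? At the saddle point the reacting atoms form a ring of five: C9, N1 and N2 of the diazo compound `CCC(C)=[N+]=[N-]`, and C4 and C8 of the alkyne `C#CCOC`.

What does the diazo compound bring? Its chain of three reacting atoms runs C9, N1, N2, with a double bond from C9 to N1 and another from N1 to N2 as drawn. N1 bears the formal positive charge and N2 the formal negative charge. C9 holds a methyl group and an ethyl group, and no hydrogen.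

What does the alkyne bring? A triple bond joins C4 and C8. C8 bears one hydrogen. C4 bears a methoxymethyl group: a methylene carbon joined to C4, then an oxygen, then a methyl group.

Which bonds are new? There are two. C9-C8 forms between the carbon that holds the methyl and ethyl groups and the hydrogen-bearing carbon of the alkyne. N2-C4 forms between the terminal nitrogen and the carbon that bears the methoxymethyl group.

Which existing bonds change? C9-N1 drops to a single bond, and C4-C8 drops to a double bond. Neither breaks: each pair of atoms stays joined.

What is new in the product `CC[C@:9]1(C)[CH:8]=[C:4](COC)[N:2]=[N:1]1`? It has a closed ring of C9, N1, N2, C4 and C8, and no formal charge remains. C9 now holds four single bonds, to its methyl group, its ethyl group, N1 and C8, and is drawn with one defined configuration.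

In this class two molecules meet at the saddle point; level, geometries and harmonic frequencies: B3LYP-D3(BJ)/def2-SVP, gas phase; both barriers count from the separated molecules. The energy that vibrations keep at absolute zero, the zero-point energy, differs between starting point and saddle point: that difference is added. A correction of +0.9 kcal/mol leads from 6.3 kcal/mol in electronic energy to 7.2 kcal/mol with zero-point energy. In the 227 reactions counted for this class the median correction is +0.8 kcal/mol, four in five from +0.5 kcal/mol to +1.2 kcal/mol. For a further reaction of the class: its electronic barrier plus 0.8 kcal/mol, margin 0.4 kcal/mol: enough in at least four of five counted reactions. Here: 6.3 kcal/mol plus 0.8 kcal/mol makes 7.1 kcal/mol, against 7.2 kcal/mol computed: 0.1 kcal/mol apart, inside the margin.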